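A: Read the reactant `C[C:3](=[O:2])[CH2:4][O:1][C:5](=O)[OH:6]` as drawn. A methyl ketone sits at one side, a methylene group next to it, and that methylene carries an oxygen belonging to a carbonic acid unit with a hydroxyl group of its own.

B: Two carbonyl carbons, then, C3 in the ketone and C5 in the carbonic acid unit. Which bonds does each channel change?

A: Channel 2 is `C[C:3](C[O:1][C:5](=O)O)=[O:2]>>C[C@@:3]1([O:2][C:5](=O)O)C[O:1]1`. C3-O1 forms and C5-O2 forms, while C5-O1 breaks. The product is one molecule, an epoxide whose ring holds C3, O1 and the methylene carbon, with the carbonic acid unit now on O2.

B: And C3-O2?

A: It is drawn double in the reactant and drops to a single bond in the product. The reacting atoms C3, O2, C5 and O1 make a ring of four at the saddle point.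

B: Channel 1?

A: Channel 1 is `C[C:3](=O)[CH2:4]O[C:5](=O)[OH:6]>>O=[C:5]1O[CH2:4]1.C[C:3](=O)[OH:6]`. C4-C5 forms and C3-O6 forms; C4-C3 breaks and C5-O6 breaks. Two molecules result, `O=C1CO1` and `CC(=O)O`. Here too the reacting atoms make a ring of four.

B: What would one say from the drawings alone?

A: The forecaster reasoned that cutting a carbon-carbon bond in a neutral closed-shell molecule should be expensive in itself. It reasoned that the small lactone ring being built would weigh on the transition state of channel 1. For channel 2 the forecaster argued that no carbon-carbon bond is touched and that the carbonic acid carbon should accept the ketone oxygen readily. The forecaster judged that an ordinary epoxide would be the milder ring to build. The forecaster expected that channel 2 would have the clearly lower barrier.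

B: Before any energy, the conventions.

A: For the energies, barriers are counted from the reactant as the data set optimised it on its own; unless something else is named they are given in electronic energy, in the gas phase, at B3LYP-D3/TZVP. The energies are the RGD1 data set's own, at B3LYP-D3/TZVP; the set assigned each saddle point to its reaction with a trained classifier and reports no path followed from any of them at a DFT level; bond orders and charges are ours, at B3LYP-D3(BJ)/def2-SVP on the data set's geometries. For the bonds, by bond order is meant the Wiberg bond order in the IAO basis, by charge the IAO charge, at B3LYP-D3(BJ)/def2-SVP on the data set's geometries.

B: How far have the bonds of channel 2 come at its saddle point?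

A: The calculation gives that the three forming and breaking bonds have made 57% of their change in bond order on average at the transition state of channel 2. Among them, at the transition state of channel 2, C3-O1 is less advanced than C5-O2, and at the transition state of channel 2, C3-O1 is less advanced than C5-O1.

B: The charges on the four-membered ring?

A: The calculation finds C3 with a charge of 0.42 e at the transition state of channel 2, O1 with a charge of -0.56 e and C5 with a charge of 0.66 e.

B: Now the saddle point of channel 1.

A: There the four forming and breaking bonds have made 53% of their change in bond order on average at the transition state of channel 1. On the carbon-carbon bonds against the carbon-oxygen bonds: C4-C5 is further along than C3-O6 at the transition state of channel 1, and C4-C3 is further along than C5-O6 at the transition state of channel 1.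

B: Its charges?

A: The calculation finds C4 with a charge of -0.23 e at the transition state of channel 1 and C5 with a charge of 0.59 e.

B: How do the two saddle points sit side by side?

A: On position, the transition state is central in both channels. On evenness of bond change, the synchronicity at the transition state of channel 1, 0.80, and that at the transition state of channel 2, 0.79, are about the same.

B: And the two product sides?

A: According to the calculation, the reaction energy in electronic energy at B3LYP-D3/TZVP in the gas phase (between the molecules of the two sides, each as the data set optimised it on its own) on channel 1, 40.6 kcal/mol, is higher than that on channel 2, 24.8 kcal/mol.

B: Then the barriers.

A: On which channel stands where: the blind forecast that channel 2 would have the lower barrier holds: the barrier in electronic energy at B3LYP-D3/TZVP in the gas phase (above the reactant as the data set optimised it on its own) on channel 1, 97.3 kcal/mol, is higher than that on channel 2, 67.2 kcal/mol.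

B: The gap between them?

A: The calculation gives that the barrier in electronic energy at B3LYP-D3/TZVP in the gas phase (above the reactant as the data set optimised it on its own) of channel 2 lies 30.1 kcal/mol below that of channel 1. On its size, the blind forecast of 20.0 kcal/mol for the gap by which channel 2 would lie below the other, both barriers taken in electronic energy at B3LYP-D3/TZVP in the gas phase (above the reactant as the data set optimised it on its own), came out 10.1 kcal/mol too small.

B: The verdict, then?

A: By the computed barriers, channel 2 is favoured over channel 1, of the channels that the data set holds from this reactant.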